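I read the groups off the drawing before anything else: `S(=O)(Nc1ccc(C(c2c(=O)oc3c([cH:6][c:9](OC)c(O)c3)c2)=O)cc1)(=O)c1ccc(C)cc1.[CH3:3]>>O(C)[C:9]1C(=Cc2oc(c(cc2[C@@H:6]1[CH3:3])C(=O)c1ccc(NS(=O)(=O)c2ccc(C)cc2)cc1)=O)O`. C6 carries one hydrogen, and its neighbour C9 carries a methoxy group. The ring carbon on the other side of C9 carries a hydroxyl group. The other neighbour of C6 is a ring-fusion carbon, shared with the oxygen-containing ring. The aryl ketone arm with the sulfonamide hangs off that second ring and is bonded to neither reacting atom. The other partner is plain: C3 with its three hydrogens and one unpaired electron.

As drawn, the step is an addition of a small carbon radical to a ring carbon of a six-membered aromatic ring.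

One bond forms, C6-C3, and none breaks as drawn. C9-C6 turns into a single bond. In the product, C6 is a saturated carbon bearing a hydrogen and C3, and the drawing puts the unpaired electron on C9, the carbon with the methoxy group.

Two questions about geometry come next. How close is C3 to C6 in the transition structure, and how much has the ring bond stretched there? The calculation yields C6-C3 of length 2.22 Å at the saddle point, alongside a C9-C6 distance of 1.40 Å in the transition state. For comparison, the ring bond on the two sides shows C9-C6 measuring 1.37 Å at the reactant end of the path and a C9-C6 distance of 1.49 Å at the product end of the path. The new bond comes in at a C6-C3 distance of 1.55 Å at the path's end.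

How high is the climb, and where does the step finish? For the energies, gas-phase electronic energy is meant, counted from the separated molecules. The source of both geometries and energies is OrbMol v2, a neural network potential. This step has a barrier of 7.4 kcal/mol. It comes with a -20.6 kcal/mol reaction energy, between the separate, relaxed molecules of the two sides. The path began from one initial conformer. The potential was trained to match ωB97M-V/def2-TZVPD. To match DFT on steps of this kind, the energy of the separated reactants was raised by four tenths of a kcal/mol.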